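A: Here is the drawing: `c1ccc2cc(SCC(CSc3ccc4ccccc4c3)[OH:8])ccc2c1.CN(C)c1cc[n+:4]([C:7](C)=O)cc1.CC(C)C(=O)[O-:2]>>C[C:7](=O)[O:8]C(CSc1ccc2ccccc2c1)CSc1ccc2ccccc2c1.CC(C)C(=O)[OH:2].CN(C)c1cc[n:4]cc1`. O8 carries H8 and sits on a carbon with two identical arms, each a methylene group joined through sulfur to a naphthalene ring. C7 is an acetyl carbonyl carbon: it bears a methyl group, a doubly bonded oxygen and N4. N4 is the ring nitrogen of the pyridinium and carries the formal positive charge, and the ring has a dimethylamino group across from it. O2 is a carboxylate oxygen of the isobutyrate, with the formal negative charge.

B: And the bonds that change?

A: O8-C7 forms and H8-O2 forms; C7-N4 breaks and O8-H8 breaks. The change drawn is an acyl transfer from an acyl pyridinium ion to an alcohol, with a carboxylate taking the proton.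

B: Then the questions are about the transition state. How close has O8 come to C7? How far is C7 from N4? Does H8 stand nearer O8 or nearer O2?

A: The saddle point shows 1.90 Å for O8-C7 and 1.31 Å for H8-O2 and 1.55 Å for C7-N4 and 1.12 Å for O8-H8 at the saddle.

B: What are the comparison values?

A: The optimised reactant structure has C7-N4 of length 1.46 Å in the path's first minimum and O8-H8 at 0.99 Å at the reactant end of the path. For the two new bonds, the product structure has O8-C7 measuring 1.36 Å at the end of the path and H8-O2 at 0.98 Å at the product end of the path.

B: How do the four bonds look in terms of bond order?

A: One note on the term: bond orders are of Wiberg's kind, from GFN2-xTB. The two new bonds show an O8-C7 bond order of 0.33 at the saddle point and an H8-O2 bond order of 0.32. The two breaking bonds show a C7-N4 bond order of 0.80 and an O8-H8 bond order of 0.51.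

B: Now the energies. What do they refer to?

A: For the numbers here, the zero is the starting minimum, in gas-phase electronic energy; at the start of the path the molecules form one complex. The neural network potential OrbMol v2 gave energies and geometries. The potential was fitted to ωB97M-V/def2-TZVPD. Each electronic energy carries a correction from a small network taught on similar steps at the potential's target DFT level.

B: What is the barrier?

A: The calculation arrives at a barrier of 13.5 kcal/mol. The start is one located arrangement of the partners, in one conformer, which need not be the lowest.

B: And where does the step finish?

A: This step has an energy change of -16.2 kcal/mol from one end of the path to the other, with the products still together as one complex. The electronic energies hold no zero-point energy, and a hydrogen moves in this step. The path ends with the pyridine off the carbon, and a shallow adduct in between cannot be ruled out at the reference level.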